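One group changes, and I start there. In `C/[CH:8]=[C:1](/N)[CH2:3][C:2](=O)O` the alkene carbon C8 carries a methyl group. In `N/[C:1](=[CH:8]/O)[CH2:3][C:2](=O)O` the same carbon carries a hydroxy group. The amino group on C1, the methylene C3 and the acid carbon C2 stay as they are.

Where does the change sit? I write out the methyl case with labels: `C/[CH:8]=[C:1](/N)[CH2:3][C:2](=O)O>>C[C@H:8]([C:2](=O)O)[C:1](N)=[CH2:3]`. The carboxyl carbon C2 leaves C3 and lands on C8. C2-C8 forms. C3-C2 breaks. C3-C1 rises to a double bond. C1-C8 drops to a single bond. The reacting atoms C1, C2, C3 and C8 form a ring of four atoms at the transition state. The varied group stands directly on C8, an atom that gains a bond.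

My questions, then. What does the swap do to the barrier? What does it do to the new bond at C8? Does the breaking bond at the other end of the ring notice it? Where does each step end?

I need energies now, and a convention for them: barriers are counted from the minimum at the reactant end of the path; unless something else is named they are given in electronic energy, in the gas phase, at ωB97M-V/def2-TZVP//B3LYP-D3(BJ)/def2-SVP. For the pair, the calculation finds that from the methyl member to the hydroxy member the barrier in electronic energy above the minimum at the reactant end of the path at ωB97M-V/def2-TZVP//B3LYP-D3(BJ)/def2-SVP in the gas phase goes down by 4.3 kcal/mol, from 61.2 kcal/mol to 56.9 kcal/mol.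

Now the transition states, bond by bond. The group stands on C8. The bond I ask about next is C2-C8. How long is it in each member? In the optimised structures, C2-C8 at the transition state of the hydroxy member, 1.71 Å, is shorter than that bond at the transition state of the methyl member, 1.76 Å.

How far has that bond come? A note on terms: bond orders are Wiberg bond orders in the IAO basis, at B3LYP-D3(BJ)/def2-SVP. By that count, the share of its change in bond order that C2-C8 has made at the transition state of the hydroxy member, 74%, is larger than that at the transition state of the methyl member, 68%.

Next, the bond that C2 gives up, C3-C2. It lies across the ring from the varied group. Here the two members are about the same in the C3-C2 distance and the share of its change in bond order that C3-C2 has made, all at the transition state.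

Now each member by itself. Which of its two bonds is further along? For the methyl case, at the transition state of the methyl member, C3-C2 is less advanced than C2-C8. In length, C2-C8 at the transition state of the methyl member, 1.76 Å, and C3-C2, 1.75 Å, are about the same. I turn to the hydroxy case, where at the transition state of the hydroxy member, C3-C2 is less advanced than C2-C8. For its two distances, C2-C8 at the transition state of the hydroxy member, 1.71 Å, and C3-C2, 1.73 Å, are about the same.

Where along the path does the saddle point lie? Computed, the transition state is central in both members.

One question is left, the end of the step. The products are `[CH2:3]=[C:1](N)[C@H:8](C)[C:2](=O)O` and `[CH2:3]=[C:1](N)[CH:8](O)[C:2](=O)O`, each with the acid group on C8 and a terminal methylene at C3. For the two ends of the path, the reaction energy in electronic energy between the minima at the two ends of the path at ωB97M-V/def2-TZVP//B3LYP-D3(BJ)/def2-SVP in the gas phase for the methyl member, -0.9 kcal/mol, and that for the hydroxy member, -0.1 kcal/mol, are about the same.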